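Which bonds have to be made and broken between the labelled atoms? Read them off the reaction as drawn: `CO/[C:7](=[N:8]\C)[N-:1][N+:5]#[C:9]c1ccccc1Cl>>CO[c:7]1[n:8](C)[c:9](-c2ccccc2Cl)[n:5][n:1]1`. As drawn, from left to right, this step is a ring closure of an N-imidoyl nitrile imine to a 4H-1,2,4-triazole.

What do you have on the left? An open chain with a formal negative charge on N1 and a formal positive charge on N5. These two nitrogens are bonded to each other. N1 also carries C7, and N5 is joined to C9 by a triple bond. C7 bears a methoxy group and is double-bonded to N8, which carries a methyl group. C9 bears an ortho-chlorophenyl group.

And on the right? A molecule with no formal charges and a new five-membered ring of three nitrogens and two carbons. Which bond is new? C9-N8: the carbon at the end of the triple bond is now bonded to the nitrogen that bears the methyl group. N8 therefore has three partners on the right: its methyl group, C7 and C9. C9 also has three: its ortho-chlorophenyl group, N5 and N8.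

Does anything break? Every atom keeps the partners it had on the left, and what differs is the type of some bonds. Write the ring with localised double bonds and you can read these off. N1-C7 rises to a double bond. C7-N8 drops to a single bond. C9-N5, a triple bond on the left, stands as a double bond on the right.

Electronic energies in the gas phase are used throughout; both levels are run on one set of geometries, from B3LYP-D3(BJ)/def2-SVP; a reaction energy is the difference between the reactant and the product, each at its lowest located minimum. For this step the calculation gives a reaction energy of -54.7 kcal/mol at M06-2X/def2-TZVP and of -58.8 kcal/mol at ωB97M-V/def2-TZVP; the shift is -4.1 kcal/mol. Over 65 counted steps of this class, the same change of level shifts the reaction energy by -3.8 kcal/mol in the median, by -4.2 kcal/mol to -3.1 kcal/mol in eight of ten; among those counted, this step lies inside that span. On a further step of the class, its reaction energy at M06-2X/def2-TZVP less 3.8 kcal/mol stands for the one at ωB97M-V/def2-TZVP, allowing 0.7 kcal/mol, that span's farthest reach from its median; the margin tells how well the one level can stand in for the other in this class, not how accurate either is. Applied to this step, the rule turns -54.7 kcal/mol into -58.5 kcal/mol (less 3.8 kcal/mol), where ωB97M-V/def2-TZVP gives -58.8 kcal/mol, 0.3 kcal/mol away, inside the margin; without the median shift the two values lie 4.1 kcal/mol apart.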